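On seeing `N(c1nc2c(cn1)nc(=O)[nH]c2Nc1cc(Cl)c(F)cc1)([C@@H](CC)C=C)[C:6](=[O:4])[O:7][C:8](C)([CH3:2])C>>c12cnc(nc2c(Nc2ccc(F)c(c2)Cl)[nH]c(n1)=O)N([C:6](=[O:7])[OH:4])[C@@H](CC)C=C.[CH2:2]=[C:8](C)C` the forecaster thought of a single step with no intermediate.

Read left to right, the step is a loss of isobutene from a tert-butyl carbamate. In the reactant O4 is the carbonyl oxygen on C6, O7 joins C6 to the tertiary carbon C8, and C2 is a methyl carbon on C8 that bears H2. O4-H2 forms, O7-C8 breaks and C2-H2 breaks.

What should the transition state look like? The forecaster pictured a strongly polar structure. It reasoned that cleavage of O7-C8 should outrun the transfer of H2. The forecaster expected C8 to develop tert-butyl cation character, stabilised by its three carbon substituents. It expected negative charge to be shared between O4 and O7. The forecaster expected O7-C8 to be greatly stretched, given such advanced ionisation. It expected H2 to sit roughly central between C2 and O4 and slightly nearer O4, because a basic oxygen should pull it from a cation-like methyl group.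

How high should the barrier be? The forecaster reasoned from the fused heteroaryl ring on nitrogen. It reasoned that the ring should compete for the nitrogen lone pair and make O4 less basic. It reasoned that the same withdrawal should make the leaving group better. The forecaster judged that the two effects should roughly cancel, perhaps with a slight net lowering. It expected the gas phase to give charge separation no support. It expected the free energy correction to be slightly negative.

What does the calculation give? OrbMol v2 (a neural network potential) provided both energies and geometries. The potential imitates ωB97M-V in def2-TZVPD. A small network taught on related steps at the potential's target DFT level corrected the electronic energies. Gas-phase free energy (low modes after Grimme, at 298 K and 1 atm) is meant, measured from the reactant-side minimum. The step comes out with an activation barrier of 37.6 kcal/mol. The blind guess of 36.0 kcal/mol for the barrier was 1.6 kcal/mol too low. The step also carries a 9.0 kcal/mol reaction energy, from start to end of the path, where the products lie together as one complex. The path started from one starting conformer.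

How far have the changing bonds come at the saddle point? The bond orders are of Wiberg's kind, from GFN2-xTB. The optimised reactant has O7-C8 of length 1.46 Å at the path's reactant end. The saddle point carries a bond order of 0.23 for O7-C8 in the transition structure, and its geometry has O7-C8 measuring 2.14 Å in the transition state. The guess of 2.35 Å for O7-C8 turned out 0.21 Å too long.

What of the bonds around the breaking one? The saddle point shows a bond order of 1.35 for C6-O4 and a bond order of 1.43 for C6-O7, beside a bond order of 1.36 for C8-C2.

Where does H2 stand? The reactant has C2-H2 at 1.09 Å at the start of the path. The saddle point has a C2-H2 separation of 1.27 Å at the saddle, with a bond order of 0.53 for C2-H2. In the product the calculation yields O4-H2 measuring 0.98 Å at the product end of the path. The saddle point carries a bond order of 0.29 for O4-H2 in the transition structure, and its geometry has O4-H2 of length 1.37 Å at the saddle point. The forecast of 1.32 Å for O4-H2 lay 0.05 Å too short. The guess that H2 would sit slightly nearer O4 did not hold, as it lies nearer C2 at the saddle point. Thermal terms stem from the potential without the correction.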